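`C=[C:3]1[C:2](=O)[CH:5](C)[CH:9]1C`

Two bonds have to go here: C5-C2 breaks and C9-C3 breaks. That is the whole job as drawn, a four-membered ring coming apart into two pieces.

The starting material is `C=[C:3]1[C:2](=O)[CH:5](C)[CH:9]1C`, a cyclobutanone with a methylene group hanging off C3, the carbonyl at C2, and a methyl group on each of C5 and C9. The ring runs C3, C2, C5, C9 and back to C3. Cut it at the two bonds named and C5 and C9 stay joined, each keeping its methyl group, and leave as the butene `C/[CH:5]=[CH:9]/C`. C2 and C3 also stay joined and leave as `C=[C:3]=[C:2]=O`, a chain of three carbons and an oxygen drawn with double bonds throughout. In the drawings C5-C9 rises to a double bond, and C2-C3 rises to a double bond. All four reacting atoms are the ring atoms themselves, so the transition state is a ring of four atoms.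

What is open from the drawings? Do the two ring bonds let go in step, or one after the other? Where along the path does the top lie, and how high is it?

Some conventions are needed for following the path: charges are IAO charges and bond orders are Wiberg bond orders in the IAO basis. For the energies, the level is B3LYP-D3(BJ)/def2-SVP in the gas phase and the energies are given in electronic energy, unless something else is named; a barrier is counted from the minimum at the reactant end of the path.

The place to look is the pair of ring bonds, one next to the carbonyl carbon and one next to the carbon bearing the methylene group. In the calculation, 24% into the stretch of the path in which the bonds change, the electronic energy at B3LYP-D3(BJ)/def2-SVP in the gas phase stands at 41.3 kcal/mol above the minimum at the reactant end of the path; C5-C2 is 1.57 Å long (bond order 0.87), C9-C3 is 2.01 Å long (0.72).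

That raises the question of sequence for the pair, and the calculation gives a plain statement: along the path C5-C2 lags behind C9-C3.

Next comes the top of the climb and its position. According to the calculation, the transition state lies at 61% of the stretch of the path in which the bonds change. The height there comes out as a barrier of 60.8 kcal/mol in electronic energy above the minimum at the reactant end of the path at B3LYP-D3(BJ)/def2-SVP in the gas phase. On the same geometries, the second method gives a barrier of 65.0 kcal/mol in electronic energy above the minimum at the reactant end of the path at ωB97M-V/def2-TZVP//B3LYP-D3(BJ)/def2-SVP in the gas phase.

What remains is the far end of the stretch, where the butene and the three-carbon fragment are to be looked at as separate pieces. How far apart do the former ring partners stand, and what is left of the bond orders between them? The calculation shows that 99% into the stretch of the path in which the bonds change, the electronic energy at B3LYP-D3(BJ)/def2-SVP in the gas phase stands at 47.6 kcal/mol above the minimum at the reactant end of the path; C5-C2 is 2.46 Å long (bond order 0.08), C9-C3 is 2.70 Å long (0.03).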